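`[H]/N=[CH:8]\[N:1](C)[CH2:6]C`

In the reactant, a formamidine, N1 carries a methyl group, an ethyl group and the carbon C8, and it has no hydrogen of its own. C6 is the methylene carbon of the ethyl group, with a methyl group as its neighbour and H6 as one of its two hydrogens. C8 bears one hydrogen and a double bond to an unlabelled nitrogen, which has a hydrogen of its own. The step as drawn is `[H]/N=[CH:8]\[N:1](C)[CH2:6]C>>C/[N:1]=[CH:6]/C.N=[CH2:8]`. A class means here the same pattern of bonds that form, break or change their order, between the same elements; its members are steps of two public data sets, computed anew.

No atom in any of the three species carries a formal charge, and one molecule gives two. C6 and C8 are both bonded to N1 in the reactant, so H6 passes between two carbons that share a neighbour. One bond forms and two break: C8-H6 forms, C6-H6 breaks, and N1-C8 breaks. That last bond is the one link between the two parts of the reactant, so its loss separates them. C6-N1 rises to a double bond in the same step. At the saddle point the reacting atoms C8, H6, C6 and N1 form a ring of four atoms. The unlabelled nitrogen stands outside the reacting atoms, and its double bond to C8 is drawn on both sides of the arrow. What is new is a pair of imines. In one, C6 bears the new double bond to N1, one hydrogen and its methyl group, and N1 bears its methyl group. In the other, C8 bears the former H6 as its second hydrogen.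

Barriers from the minimum at the reactant end of the path, in electronic energy, in the gas phase, on geometries optimised at B3LYP-D3(BJ)/def2-SVP. The barrier of this step: 98.7 kcal/mol at M06-2X/def2-TZVP; 98.6 kcal/mol at ωB97M-V/def2-TZVP; the move, -0.1 kcal/mol. In its class, 86 steps computed alike, the same change comes to -1.1 kcal/mol in the median and to between -2.0 kcal/mol and -0.3 kcal/mol in eight of ten: this step lies over the upper end of that span. For a next step of this class computed alike: add the class's median to the barrier at M06-2X/def2-TZVP and allow for 0.9 kcal/mol: in eight of ten or more of these steps the sum lay that near the barrier at ωB97M-V/def2-TZVP. This step's own sum, 97.6 kcal/mol, misses its barrier at ωB97M-V/def2-TZVP by 1.0 kcal/mol: more than the allowance; taken as it is, the barrier at M06-2X/def2-TZVP misses that at ωB97M-V/def2-TZVP by 0.1 kcal/mol; this step is one of the 86 steps counted.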